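I read the drawn structures before anything else. The aminomethyl member is `C=[C:6](C)[C:4](=O)[NH:5]CN`, and the carbamimidoyl member is `[H]/N=C(/N)[NH:5][C:4](=O)[C:6](=C)C`. In both, C4 is the carbonyl carbon, bonded to N5 on one side and to C6 on the other. C6 is an alkene carbon that carries a methyl group. N5 carries H5 and one further group. That further group is the one thing that varies. It sits directly on N5, an atom that gives up a bond to hydrogen.

What has to change is the same in both. C6-H5 forms. N5-H5 breaks. C4-C6 breaks. The products are propene and an isocyanate that keeps the group on N5. The reacting atoms N5, C4, C6 and H5 form a ring of four atoms at the transition state.

Now the expectation from the structures alone. The forecaster reasoned that the aminomethyl group would leave N5 as the nitrogen of an ordinary amide, with a poorly acidic H5. It thought that the distant amino group would do little at the reacting centre. For the carbamimidoyl member the forecaster pictured the lone pair on N5 as shared between the carbonyl and the amidine carbon. The forecaster argued that this sharing would raise the reactant and would make H5 easier to hand to C6. It reasoned that the amidine would also spread out the developing double bond and charge at the saddle point. The forecaster therefore expected the carbamimidoyl member to have the lower barrier, by a moderate margin.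

I need a convention for energies here: energies are given in electronic energy at B3LYP-D3/TZVP in the gas phase, unless something else is named, and a barrier is counted from the reactant as the data set optimised it on its own. The energies are the RGD1 data set's own, at B3LYP-D3/TZVP; the set assigned each saddle point to its reaction with a trained classifier and reports no path followed from any of them at a DFT level; bond orders and charges are ours, at B3LYP-D3(BJ)/def2-SVP on the data set's geometries. On which member sits below the other: the blind forecast that the carbamimidoyl member would have the lower barrier holds: the barrier in electronic energy at B3LYP-D3/TZVP in the gas phase (above the reactant as the data set optimised it on its own) for the aminomethyl member, 77.8 kcal/mol, is higher than that for the carbamimidoyl member, 68.7 kcal/mol. I commit to the difference as computed: the barrier in electronic energy at B3LYP-D3/TZVP in the gas phase (above the reactant as the data set optimised it on its own) of the aminomethyl member lies 9.1 kcal/mol above that of the carbamimidoyl member. The blind forecast of 4.0 kcal/mol for the gap by which the carbamimidoyl member would lie below the other, both barriers taken in electronic energy at B3LYP-D3/TZVP in the gas phase (above the reactant as the data set optimised it on its own), came out 5.1 kcal/mol too small.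

Now the two saddle points, bond by bond. The varied group stands on N5. I ask about N5-H5 at once: N5-H5 at the transition state of the carbamimidoyl member, 1.56 Å, is longer than that bond at the transition state of the aminomethyl member, 1.51 Å. Next to N5 sits C4, and the bond I check there is C4-C6: C4-C6 at the transition state of the aminomethyl member, 1.75 Å, is longer than that bond at the transition state of the carbamimidoyl member, 1.69 Å. For how far bonds have changed I fix the measure: bond orders are Wiberg bond orders in the IAO basis, at B3LYP-D3(BJ)/def2-SVP on the data set's geometries. Within the aminomethyl member, at the transition state of the aminomethyl member, C4-C6 is less advanced than N5-H5. Within the carbamimidoyl member, at the transition state of the carbamimidoyl member, N5-H5 is further along than C4-C6, and C6-H5 is further along than C4-C6 at the transition state of the carbamimidoyl member. On position, the transition state is central in both members. What the change leaves alone I note once: the two members are about the same in the C6-H5 distance, the mean share of their change in bond order that the three forming and breaking bonds have made and the synchronicity, all at the transition state. What remains is the product side, where the reaction energy in electronic energy at B3LYP-D3/TZVP in the gas phase (between the molecules of the two sides, each as the data set optimised it on its own) for the carbamimidoyl member, 12.1 kcal/mol, is lower than that for the aminomethyl member, 20.0 kcal/mol.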